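`CC[C:8]1(CC)[CH2:6][C:1](=O)[CH2:2]1`

One thing is changed between the two ketones: the pair of groups on C8, ethyl in `CCC1(CC)CC(=O)C1` and cyclopropyl in `O=C1CC(C2CC2)(C2CC2)C1`. Everything else in the two molecules is the same. Before asking what that change does, the atoms have to be placed. For the ethyl member the reaction is drawn as `CC[C:8]1(CC)[CH2:6][C:1](=O)[CH2:2]1>>CC[C:8](CC)=[CH2:2].O=[C:1]=[CH2:6]`, and the cyclopropyl member breaks the same two bonds. C1 carries the oxygen, C2 and C6 are the methylene carbons on either side of it, and C8 joins them. C6-C8 breaks and C2-C1 breaks, and the ring falls apart into an alkene and ketene. The varied groups therefore sit directly on a reacting atom, C8, which loses its bond to C6. C2-C1 lies next to that atom, through C2.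

What has to be known? Does the change reach the barrier at all? Does it touch only the bond at C8, or C2-C1 as well? And does the end of the step move with it?

For the energies, unless something else is named, barriers are counted from the reactant at its lowest located minimum and given in electronic energy, in the gas phase, at ωB97M-V/def2-TZVP//B3LYP-D3(BJ)/def2-SVP. Does the barrier answer to the change on C8? From the cyclopropyl member to the ethyl member the barrier in electronic energy above the reactant at its lowest located minimum at ωB97M-V/def2-TZVP//B3LYP-D3(BJ)/def2-SVP in the gas phase goes up by 2.5 kcal/mol, from 47.4 kcal/mol to 49.9 kcal/mol.

A barrier alone says nothing of the saddle point, so the bonds must be examined one at a time. Where bonds are compared, the bond orders are of Wiberg's kind, in the IAO basis, at B3LYP-D3(BJ)/def2-SVP. The bond at the carbon that carries the varied groups is the one to check at the outset: C6-C8 at the transition state of the cyclopropyl member, 2.71 Å, is longer than that bond at the transition state of the ethyl member, 2.65 Å. Then comes C2-C1, with the measures that take in both bonds: the two members are about the same in the C2-C1 distance, the mean share of their change in bond order that the two breaking bonds have made and the synchronicity, all at the transition state.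

Which bond has come further within each member? At the transition state of the cyclopropyl member, C6-C8 is further along than C2-C1, and at the transition state of the ethyl member, C2-C1 is less advanced than C6-C8. Where on the path does the saddle point lie? The transition state is central in both members.

A sceptic also asks where the step ends. The reaction energy in electronic energy between the separate, relaxed molecules of the two sides at ωB97M-V/def2-TZVP//B3LYP-D3(BJ)/def2-SVP in the gas phase for the cyclopropyl member, 25.7 kcal/mol, and that for the ethyl member, 26.6 kcal/mol, are about the same.

One check remains, on the method behind the geometries. The barrier in electronic energy above the reactant at its lowest located minimum at B3LYP-D3(BJ)/def2-SVP in the gas phase for the ethyl member, 43.6 kcal/mol, is higher than that for the cyclopropyl member, 40.2 kcal/mol.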